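`C[C:4]#[N+:2][CH-:7][C:5](Oc1ccccc1)=[CH2:6]>>C[C:4]1=[N:2][CH:7]=[C:5](Oc2ccccc2)[CH2:6]1`

`CC(=O)OC[C:5](=[CH2:6])[CH-:7][N+:2]#[C:4]C>>CC(=O)OC[C:5]1=[CH:7][N:2]=[C:4](C)[CH2:6]1`

Each of the two reactions drawn here, read from left to right, is a 1,5-electrocyclisation of a C-vinyl nitrile ylide.

A single group separates the two structures: C5 carries a phenoxy group in the phenoxy member and an acetoxymethyl group in the acetoxymethyl member. The rest of the two molecules is identical. Each reactant is an open chain. A methyl group sits on C4, and C4 is triply bonded to N2. N2 bears the formal positive charge and is bonded to C7, which bears the formal negative charge. C7 is bonded to C5, the internal carbon of a vinyl unit whose methylene end is C6. In both members C4-C6 forms, joining the two ends of the chain, and no bond breaks. As drawn, C4-N2 drops to a double bond, C5-C6 drops to a single bond, and C7-C5 rises to a double bond. The changed group thus stands on an atom next to C6, one end of the new bond, and two of the bonds at C5 change order. In the phenoxy member an oxygen links C5 to the phenyl ring; in the acetoxymethyl member a methylene carbon lies between C5 and the oxygen of the acetate ester. Each product is a neutral five-membered ring of C4, N2, C7, C5 and C6, with the methyl group on C4 and the varied group on C5.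

Gaps of 1.0 kcal/mol or less are left uncalled; every barrier below is an electronic energy in the gas phase; both levels are asked on one set of geometries, optimised at B3LYP-D3(BJ)/def2-SVP; both members' barriers are counted from the reactant at its lowest located minimum. At B3LYP/def2-SVP one finds a barrier of 14.9 kcal/mol for the phenoxy member and of 15.4 kcal/mol for the acetoxymethyl member; the gap, 0.5 kcal/mol, is too close to call. The phenoxy member comes to a barrier of 13.6 kcal/mol at B3LYP-D3(BJ)/def2-SVP, the acetoxymethyl member to one of 16.1 kcal/mol; the gap is 2.5 kcal/mol, and the lower barrier is the phenoxy member's. From B3LYP/def2-SVP to B3LYP-D3(BJ)/def2-SVP the phenoxy member's barrier moves by -1.3 kcal/mol and the acetoxymethyl member's by +0.7 kcal/mol; the acetoxymethyl member's barrier less the phenoxy member's makes a gap of +0.5 kcal/mol before the change and of +2.5 kcal/mol after, a move of 2.0 kcal/mol. For the 112 pairs counted in this class, which 98 reactions make up, by size, the median move is 1.1 kcal/mol for a barrier and 0.4 kcal/mol for a gap, and eight gaps of ten move by 0.8 kcal/mol or less; among the 61 pairs with a called gap at B3LYP/def2-SVP the order is the same at B3LYP-D3(BJ)/def2-SVP for 47, the other way round for none and too close to call for 14; this pair is one of those counted. For a further pair of this class, the gap at B3LYP-D3(BJ)/def2-SVP is estimated as the gap at B3LYP/def2-SVP, plus or minus 0.8 kcal/mol in eight cases of ten; the barriers themselves move at least twice as far: 1.1 kcal/mol in the median against 0.4 kcal/mol; none of these numbers says how accurate either level is. The gap of this pair moves by 2.0 kcal/mol, which lies beyond the 0.8 kcal/mol of eight in ten; at B3LYP/def2-SVP the two are too close to call; at B3LYP-D3(BJ)/def2-SVP the phenoxy member has the lower barrier.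

How often such an estimate holds was counted on some computed cases of the class; for further cases it may hold less often.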